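`[C:5]([C@@H:3]1[CH2:7][O:2][CH2:6][C@@H:8]([N:1]1S(=O)(=O)c1ccc(Cl)cc1)[CH2:4]OC(N1CCC(CC1)CO)=O)(C)(C)C`

A: Around this ring sit a tert-butyl group on C3, a chlorophenylsulfonyl group on N1, and on C8 a methylene arm, C4, whose oxygen carries a piperidine carbamate.

`[C:5]([C@@H:3]1[CH2:7][O:2][CH2:6][C@@H:8]([N:1]1S(=O)(=O)c1ccc(Cl)cc1)[CH2:4]OC(N1CCC(CC1)CO)=O)(C)(C)C`

B: The ring atoms C3-C7-O2-C6-C8-N1 form the moving part, and N1 joins back to C3. The step is a morpholine ring leaving its chair.

A: What gave the numbers?

B: OrbMol v2 (a neural network potential) produced coordinates and energies.

A: The blind forecaster judged the start chair strained for a chair, with C5 pressing against the sulfonyl oxygens and aryl ring and the C4 arm adding a smaller clash from the other side. The forecaster took the sulfonamide nitrogen as flatter than an amine nitrogen, though less so than an amide's, and thought the strain partly relievable by pyramidalising. The flip to the other chair looked poor to the forecaster, for it put the tert-butyl group axial. A twist-boat looked better, as the forecaster saw C5 rotating away from the sulfonyl group and the C4 arm taking a pseudoaxial-like position. O2 seemed to lower the cost too, having no axial hydrogens and fewer eclipsing interactions along C7-O2-C6. The forecaster therefore placed the end form only a little above the start and took the barrier to be reduced by less, as the crossing still needed eclipsing near C3. The flexible carbamate arm, the forecaster thought, might add dispersion contacts with the aryl ring and favour the folded form a little.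

B: In the chair, C5 on C3 is equatorial and C4 on C8 is equatorial. The ring starts as a chair and ends as a boat-like form.

A: What does N1 do along the way?

B: At the top the total of the bond angles around N1 comes to 341°; it is about 345° in the chair and about 340° in the boat-like form.

A: And the ring as a whole?

B: The total pucker of the ring is 0.60 Å in the chair, 0.62 Å at the top and 0.76 Å in the boat-like form.

A: What about the energies?

B: Barriers count from the starting form, as gas-phase electronic energy, where nothing else is named. The path crosses a saddle point 7.0 kcal/mol above the start in electronic energy. One initial conformer lies behind the barrier.

A: How did the forecast do on that barrier?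

B: For the barrier in electronic energy the guess came to 8.5 kcal/mol, 1.5 kcal/mol too high. The crossing carries 6.6 kcal/mol as the free energy of activation at 298 K (low modes treated after Grimme).

A: And the end of the step?

B: The second minimum sits 5.9 kcal/mol above the first in electronic energy. The guess for the end minus the start in electronic energy, 2.5 kcal/mol, came out 3.4 kcal/mol too low. In free energy at 298 K the end lies at 5.4 kcal/mol against the start. The boat-like form faces a return barrier of 1.1 kcal/mol in electronic energy.

A: How far does the path run?

B: The other chair lies beyond this step and was left out.

A: What was the model trained to copy?

B: The potential was built to copy ωB97M-V in def2-TZVPD.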